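`C/[CH:3]=[C:6](N)\[C:9](N)=[CH:5]/N`

Amino groups stand on C5, C6 and C9 and a methyl group on C3 in the reaction as drawn: `C/[CH:3]=[C:6](N)\[C:9](N)=[CH:5]/N>>C[CH:3]1[CH:5](N)[C:9](N)=[C:6]1N`. A class here gathers steps in which the same bonds change; in this step a carbon-carbon bond forms, a carbon-carbon single bond becomes a double bond and two carbon-carbon double bonds become single bonds; its fellow members are steps that start from one molecule, from a public data set, recomputed here. The sorting looks at the changing bonds and at which of them share an atom, at nothing beyond in the molecule; the members hold up to 10 non-hydrogen atoms. The reactant is an open-chain conjugated diene whose four-carbon backbone runs C3, C6, C9, C5, with double bonds C6-C3 and C9-C5 on either side of the single bond C9-C6. At one end of that backbone C3 bears one hydrogen beside its methyl group, and at the other C5 bears one hydrogen beside its amino group. The inner carbons C6 and C9 bear no hydrogen. Reactant and product are isomers, with no atom gained or lost. C5-C3 forms between the two ends of the backbone. C6-C3 drops to a single bond, C9-C5 drops to a single bond, and C9-C6 rises to a double bond. C3, C5, C6 and C9 form a ring of four atoms at the saddle point. The product is a cyclobutene, and what is new in it is a ring of four carbon atoms. C3 and C5 are its two saturated ring carbons, C3 bearing hydrogen and methyl and C5 hydrogen and an amino group, while C6 and C9, each with its amino group, are the ends of its one double bond. Both barriers are electronic energies in the gas phase, counted from the minimum at the reactant end of the path, on geometries from B3LYP-D3(BJ)/def2-SVP. At M06-2X/def2-TZVP this step's barrier is 51.0 kcal/mol, at ωB97M-V/def2-TZVP 48.9 kcal/mol: a move by -2.1 kcal/mol. For that change the class's median is -1.5 kcal/mol over 388 steps computed alike; eight of ten lie between -1.9 kcal/mol and -1.1 kcal/mol; this step lies under the lower end of that span. Take the barrier at M06-2X/def2-TZVP of a next step computed alike and add the median of its class; the barrier at ωB97M-V/def2-TZVP should lie within 0.4 kcal/mol of that: in the class itself that held for eight of ten or more of the steps. Left as it stands, this step's 51.0 kcal/mol at M06-2X/def2-TZVP lies 2.1 kcal/mol from its barrier at ωB97M-V/def2-TZVP; the sum with the median, 49.5 kcal/mol, is 0.6 kcal/mol off, outside the allowance. This step is one of the 388 steps counted.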